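`C/[C:3](=[CH:7]/[C:2](C(F)(F)F)=[O:1])[O:6][C:8](=O)c1ncco1`

The bond O1-C8 has to form and the bond O6-C8 has to break: the carbonyl carbon C8 leaves one oxygen of a three-carbon chain and takes up the other. The reactant is `C/[C:3](=[CH:7]/[C:2](C(F)(F)F)=[O:1])[O:6][C:8](=O)c1ncco1`. Its chain runs from a methyl group through C3, C7 and C2 to a trifluoromethyl group. C3 bears the methyl group and the ester oxygen O6, and a double bond joins it to C7. C7 carries one hydrogen and links C3 to C2. C2 is a ketone carbon: it bears the trifluoromethyl group and a double bond to O1. O6 links C3 to C8, the carbonyl carbon of the ester, and C8 bears an oxazole ring through the ring carbon that stands between the ring nitrogen and the ring oxygen. The oxazole ring has five atoms: three carbons, one nitrogen and one oxygen.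

Four other bonds change their order in the same step. C2-C7 rises to a double bond. C3-O6 rises to a double bond. O1-C2 drops to a single bond. C7-C3 drops to a single bond. The carbonyl oxygen on C8 and the oxazole ring keep their bonds as drawn.

The product is `C[C:3](/[CH:7]=[C:2](/C(F)(F)F)[O:1][C:8](=O)c1ncco1)=[O:6]`, an isomer of the reactant. In it C3 is the ketone carbon, and with its methyl group it forms an acetyl group on C7. C7 keeps its hydrogen. C2 keeps the trifluoromethyl group and now also carries the ester oxygen O1, which links it to C8. C8 keeps the oxazole ring. The ketone, at the trifluoromethyl end of the chain in the reactant, lies at the methyl end in the product, and the ester has moved from the methyl end to the trifluoromethyl end.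

35 reactions that we have computed ourselves make up a card of this reaction's class: each, as drawn, a 1,5-shift of an acyl group between the two oxygens of an enol ester of a 1,3-dicarbonyl compound, each with a path that joins its two ends; all of them start from an enol formate, acetate or other ester formed at the acetyl group of a 1,3-diketone, or an enol acetate formed at the formyl group of a 3-oxoaldehyde, and have 14 to 23 non-hydrogen atoms in all; the card was counted without this reaction, of which the same holds. A barrier counts from the minimum at the reactant end of the path; all energies are electronic, at ωB97M-V/def2-TZVP//B3LYP-D3(BJ)/def2-SVP in the gas phase. The card's barriers have a median of 14.5 kcal/mol, which is the card's estimate for this reaction; eight of ten lie between 12.4 kcal/mol and 16.6 kcal/mol. As an estimate for a member left out, the median of the others has a mean absolute error of 1.1 kcal/mol; for 77% of the members it lies within two kcal/mol. Computed for this reaction itself, the barrier is 17.7 kcal/mol. That lies over the upper end of the span of the card's middle eight tenths. The estimate is 3.2 kcal/mol too low; this miss is larger than the card's mean error, 1.1 kcal/mol. At the saddle point, for O1-C8 eight of ten of the card's reactions have 1.67 Å to 1.78 Å; their median, the estimate, is 1.75 Å, and the calculation gives 1.71 Å, 0.04 Å from it; for O6-C8 eight of ten of the card's reactions have 1.68 Å to 1.80 Å; their median, the estimate, is 1.76 Å, and the calculation gives 1.72 Å, 0.04 Å from it. As judged by how far its bonds have changed, the saddle point is central.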